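`C1CC1[NH2+:8][BH3-:7].CC[C:3](C(F)(F)F)=[O:6]`

This case opens with what the drawing itself offers. On one molecule, N8 bears a cyclopropyl group, the hydrogen H8, a second hydrogen and the boron atom B7, and B7 holds H7 and two other hydrogens. On the other molecule, C3 is the carbon of a carbonyl group, joined to O6 and flanked by an ethyl group and a trifluoromethyl group. The step as drawn is `C1CC1[NH2+:8][BH3-:7].CC[C:3](C(F)(F)F)=[O:6]>>C1CC1[NH:8][BH2:7].CC[C@@H:3](C(F)(F)F)[OH:6]`.

The step drawn here, read from left to right, is a transfer of two hydrogens from an amine borane to a carbonyl group.

Read from left to right, the drawing makes two bonds form, H8-O6 and H7-C3, and two break, H8-N8 and B7-H7. C3-O6 drops to a single bond. On the right, O6 bears the former H8, and C3 bears four different groups: the ethyl group, the trifluoromethyl group, the former H7 and O6. N8 keeps its cyclopropyl group, its second hydrogen and its link to B7. What the drawing leaves open is how the path runs between these two sides, and that path is followed here from the reactant end.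

Here the level is B3LYP-D3(BJ)/def2-SVP in the gas phase, energies are told in electronic energy and a barrier is measured from the complex of the two partners, save where something else is named. By bond order is meant the Wiberg bond order in the IAO basis, by charge the IAO charge.

The atoms to watch are H8 and H7. At 2% of the stretch of the path in which the bonds change, the electronic energy at B3LYP-D3(BJ)/def2-SVP in the gas phase is 2.7 kcal/mol above the complex of the two partners, with H8-O6 at 1.80 Å (bond order 0.07), H7-C3 at 2.06 Å (0.06), H8-N8 at 1.03 Å (0.82), B7-H7 at 1.23 Å (0.89).

Where does the transition state lie? The transition state comes at 44% of the stretch of the path in which the bonds change. How high does it stand? The calculation finds a 6.0 kcal/mol barrier in electronic energy above the complex of the two partners at B3LYP-D3(BJ)/def2-SVP in the gas phase. Beside it stands a 10.0 kcal/mol barrier in electronic energy above the complex of the two partners at ωB97M-V/def2-TZVP//B3LYP-D3(BJ)/def2-SVP in the gas phase.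

At that point the atoms to look at are again H8 and H7. At 44% of the stretch of the path in which the bonds change, the electronic energy at B3LYP-D3(BJ)/def2-SVP in the gas phase is 6.0 kcal/mol above the complex of the two partners, with H8-O6 at 1.46 Å (bond order 0.23), H7-C3 at 1.40 Å (0.40), H8-N8 at 1.11 Å (0.66), B7-H7 at 1.37 Å (0.52). The path goes on beyond the point at 44% of that stretch: the energy there is still 28.3 kcal/mol above the minimum at the product end of the path. The calculation gives a reaction energy of -22.3 kcal/mol in electronic energy between the minima at the two ends of the path at B3LYP-D3(BJ)/def2-SVP in the gas phase.

Do the two bonds at H8 change together or one after the other? Along the path H8-O6 and H8-N8 change together. In the computed path, H8-O6 reaches half of its change at 53% of the stretch of the path in which the bonds change, and H8-N8 reaches half of its change at 53% of that stretch. And where do the two bonds at H7 reach the midpoint of their change? H7-C3 reaches half of its change at 47% of that stretch, and B7-H7 reaches half of its change at 46% of that stretch.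

How does B7-H7 stand against H8-N8 at the transition state? At the transition state, B7-H7 is further along than H8-N8. And how far have the bond changes come there on average? Judged by how far the bond changes have come at the transition state, 34% on average (under 40% early, over 60% late), the transition state is early; the per cent of the stretch says where it lies on the way, which is another measure.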